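Which bonds change in `C[C:3]1(C)[C:2](=O)[O:7][C@H:4]1C1OCCO1>>C[C:3](C)=[C:2]=O.C1COC([CH:4]=[O:7])O1`, and what are the two molecules that come out of it?

The bonds to name are C3-C4 and O7-C2, and both of them break. As drawn, from left to right, this step is a [2+2] cycloreversion of a beta-lactone to a ketene and a carbonyl compound. The reactant is built on a four-membered ring, and one atom of that ring is oxygen. Within the ring, C2 carries the carbonyl oxygen and is bonded to both O7 and C3, while C4 is bonded to both O7 and C3. C3 bears two methyl groups. C4 bears one hydrogen and a further ring substituent, and it is the one stereocentre of the reactant as drawn. That substituent is a five-membered ring holding two oxygen atoms, attached through the carbon that lies between those oxygens. The product side has no bond between atoms that were unbonded in the reactant. C3-C2 rises to a double bond, and this gives the ketene `C[C:3](C)=[C:2]=O`, where C2 is doubly bonded to both C3 and its oxygen. C4-O7 rises to a double bond, and this gives the aldehyde `[O:7]=[CH:4]C1OCCO1`, where C4 keeps its hydrogen and its ring substituent. The aldehyde has no stereocentre.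

Each reaction energy is taken between the separate, relaxed molecules of the two sides; all energies are electronic energies in the gas phase; both levels are run on one set of geometries, from B3LYP-D3(BJ)/def2-SVP. From B3LYP-D3(BJ)/def2-SVP to B3LYP-D3(BJ)/def2-TZVP this step's reaction energy goes from 40.3 kcal/mol to 32.0 kcal/mol: the reaction energy shifts by -8.3 kcal/mol. Within the class, over 167 counted steps, the median shift is -5.9 kcal/mol and eight of ten fall between -7.3 kcal/mol and -5.4 kcal/mol; this step, one of those counted, lies under that span. For a further step of this class, take 5.9 kcal/mol off its reaction energy at B3LYP-D3(BJ)/def2-SVP to estimate the one at B3LYP-D3(BJ)/def2-TZVP, allowing 1.4 kcal/mol, that span's farthest reach from its median; the margin is on the shift between the two levels alone, not on how accurate either level is. Applied to this step, the rule turns 40.3 kcal/mol into 34.4 kcal/mol (less 5.9 kcal/mol); at B3LYP-D3(BJ)/def2-TZVP the calculation gives 32.0 kcal/mol, 2.4 kcal/mol away, outside the margin. On the same geometries the more reliable ωB97M-V/def2-TZVP gives this step a reaction energy of +40.3 kcal/mol.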